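`O=[S:7]1(=O)[CH2:1][CH:9]=[C:8](C(F)(F)F)[CH2:6]1>>O=[S:7]=O.FC(F)(F)[C:8]([CH:9]=[CH2:1])=[CH2:6]`

`O=[S:7]1(=O)[CH2:1][CH:9]=[CH:8][CH2:6]1>>O=[S:7]=O.[CH2:1]=[CH:9][CH:8]=[CH2:6]`

Taken from left to right as drawn, the one reaction is a cheletropic loss of sulfur dioxide from a 3-sulfolene to a diene and so is the other.

The single change between the two structures is the group on C8: the trifluoromethyl member carries a trifluoromethyl group there, the hydrogen member a plain hydrogen. The left-hand side of each member is one molecule, a five-membered ring of one sulfur and four carbons, with two oxygens on the sulfur. Going round that ring, the atoms are S7, C1, C9, C8 and C6, and C6 is bonded to S7. The right-hand side of each member is two molecules: sulfur dioxide, which holds S7, and an open-chain diene, which holds C1, C9, C8 and C6 in that order. In both members C1-S7 breaks and C6-S7 breaks. C1-C9 rises to a double bond, and so does C8-C6. C9-C8 drops to a single bond. The changed group sits directly on C8 on both sides, so it is on an atom whose bonds change. On the left-hand side, C8 is a ring carbon next to C6, the carbon that holds sulfur, while C9 stands between C8 and C1. On the right-hand side, C8 is an inner carbon of the diene.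

Which member has the lower, that is the more negative, reaction energy is said only for differences above 1.0 kcal/mol; at neither level is a structure relaxed again: reactants and products stand as optimised at B3LYP-D3(BJ)/def2-SVP; only the level changes; the reaction energies stay electronic and in the gas phase; a reaction energy is, for both members, the difference between the separate, relaxed molecules of the two sides, left-hand side subtracted from right-hand side.

At B3LYP/def2-SVP the trifluoromethyl member shows a reaction energy of 0.7 kcal/mol, the hydrogen member one of -0.5 kcal/mol, so that the hydrogen member lies 1.2 kcal/mol lower.

At B3LYP-D3(BJ)/def2-SVP, 7.0 kcal/mol is computed as the reaction energy of the trifluoromethyl member, 6.0 kcal/mol as that of the hydrogen member: too close to call, the difference being 1.0 kcal/mol.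

Subtracting the trifluoromethyl member's reaction energy from the hydrogen member's gives the energy of a formal exchange: the hydrogen member's reaction forwards, the trifluoromethyl member's backwards.

Putting B3LYP-D3(BJ)/def2-SVP in place of B3LYP/def2-SVP shifts the trifluoromethyl member's reaction energy by +6.3 kcal/mol and the hydrogen member's by +6.5 kcal/mol; that takes the difference from -1.2 kcal/mol to -1.0 kcal/mol: a change of 0.2 kcal/mol.

The count for this class covers 397 pairs built from 293 reactions: the median sizes are 7.8 kcal/mol for the shift of a reaction energy and 0.3 kcal/mol for the change of a difference; in eight pairs out of ten the change stays at 0.9 kcal/mol or less; 300 pairs can be ranked at B3LYP/def2-SVP, and at B3LYP-D3(BJ)/def2-SVP the ranking is unchanged in 284, reversed in none and lost, as too close, in 16; this pair was itself counted.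

In the case of one more pair from this class, estimate the difference at B3LYP-D3(BJ)/def2-SVP by the one at B3LYP/def2-SVP; eight times out of ten the two lie within 0.9 kcal/mol; the lower member stays the lower in 284 of 300 pairs that can be ranked; one reaction energy alone shifts by 7.8 kcal/mol in the median, at least double the 0.3 kcal/mol of a difference; the 0.9 kcal/mol reflects how the differences scatter, not how accurate either level is.

This pair: a change of 0.2 kcal/mol in the difference, within the 0.9 kcal/mol that covers eight pairs in ten; and a ranking is possible at B3LYP/def2-SVP (the hydrogen member lower) but not at B3LYP-D3(BJ)/def2-SVP.

How often such an estimate holds was counted on some computed cases of the class; for further cases it may hold less often.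

On the same geometries the more reliable ωB97M-V/def2-TZVP gives reaction energies of +17.0 kcal/mol for the trifluoromethyl member and +16.6 kcal/mol for the hydrogen member.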